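At the transition state of this step, which of the two moving hydrogens sits nearer its new partner? Let us put the reaction on the board: `C/C(=C\c1ccccc1)[C@@H]1C[C@H]1NC[C@H]1CC[N@@H+:6]([C@:8](Oc2ccccc2)(OC(C)(C)C)[O-:2])CC1.c1cc[nH:7][c:3](=[O:9])c1>>C/C(=C\c1ccccc1)[C@@H]1C[C@H]1NCC1CC[N:6]([C@:8](Oc2ccccc2)(OC(C)(C)C)[OH:2])CC1.c1cc[n:7][c:3]([OH:9])c1`. The reaction is a proton relay through 2-pyridone that turns a zwitterionic tetrahedral adduct into the neutral one. The source is the neural network potential OrbMol v2.

We read the left side carefully. The substrate carries a six-membered ring with N6 in it, and N6 bears H6 and a formal positive charge. N6 is also bonded to C8, and C8 bears three oxygens: O2, with a formal negative charge, the oxygen of a phenoxy group and the oxygen of a tert-butoxy group. Elsewhere in the substrate, a secondary amine nitrogen links a methylene group to a cyclopropane ring, and none of those atoms carries a label. The pyridone is a six-membered ring with H7 on N7 and O9 double-bonded to C3, and C3 is joined to N7.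

Now the right side. Two new bonds form and two break: O2-H7 and H6-O9 form, N6-H6 and N7-H7 break. So the pyridone gives H7 to O2 and takes H6 from N6 onto O9. Each hydrogen has a nitrogen on one side and an oxygen on the other. Where does each one stand at the transition state? And what do C8-O2 and O9-C3 show, whose computed orders go down?

We need reference lengths for comparison. For H7 we have N7-H7 at 1.05 Å at the reactant end of the path and O2-H7 at 0.99 Å at the product end of the path. For H6 we have N6-H6 at 1.04 Å at the reactant end of the path and H6-O9 at 1.01 Å at the product end of the path.

Turning to the transition state, H7 shows O2-H7 at 1.14 Å at the transition state and N7-H7 at 1.38 Å. H6 shows N6-H6 at 1.10 Å and H6-O9 at 1.49 Å.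

We want bond orders as well, and GFN2-xTB supplied the Wiberg bond orders. Around H7 we read an O2-H7 bond order of 0.53 at the transition state and an N7-H7 bond order of 0.34. Around H6 we read an N6-H6 bond order of 0.70 and an H6-O9 bond order of 0.19. The two carbon-oxygen bonds show a C8-O2 bond order of 1.12 and an O9-C3 bond order of 1.39.

How high is this step, then? Unless something else is named, barriers are counted from the minimum at the reactant end of the path and given in free energy (Grimme, 1 atm), in the gas phase, from OrbMol v2; at that end the molecules lie together as one complex. The calculation gives a barrier that comes to 3.0 kcal/mol. Only one starting conformer was followed. Where does the step finish? We arrive at a 1.1 kcal/mol reaction energy between the minima at the two ends of the path. For this class the saddle point is lowered by three tenths of a kcal/mol to match DFT. The potential copies ωB97M-V/def2-TZVPD.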